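`Brc1ccc([C@@H:9]([F:5])[CH2:3][SiH3:8])cc1`

Look first at what sits on the two carbons you care about. C9 carries the fluorine F5 and a para-bromophenyl ring. Its neighbour C3 is a methylene carbon that carries the silyl group, whose silicon is Si8. So F5 and Si8 stand on adjacent carbons. The step as drawn runs `Brc1ccc([C@@H:9]([F:5])[CH2:3][SiH3:8])cc1>>[F:5][SiH3:8].Brc1ccc([CH:9]=[CH2:3])cc1`. The step drawn here, read from left to right, is a four-centre beta-elimination of a 2-substituted ethylsilane. Read the drawing and you can name the changes: Si8-F5 forms, Si8-C3 and C9-F5 break, and C3-C9 rises to a double bond.

What would you expect from these structures alone? The forecaster reasoned that silicon would accept fluorine readily as a fifth contact. It expected Si8-F5 to form before Si8-C3 let go. The forecaster pictured two stages across one saddle point, a fluorine transfer followed by a silicon-carbon cleavage. The forecaster judged that the saddle would sit midway between reactant and product. Breaking the strong carbon-fluorine bond should push the barrier up, while benzylic and silyl stabilization should pull it down.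

Now turn to the calculation, and keep the drawing beside you. The setting, unless another is named: electronic energy, B3LYP-D3(BJ)/def2-SVP, the gas phase, with a barrier measured from the minimum at the reactant end of the path. By bond order is meant the Wiberg bond order in the IAO basis, by charge the IAO charge.

Start with Si8-F5, Si8-C3 and C9-F5 themselves. The point at 3% of the stretch of the path in which the bonds change has an electronic energy at B3LYP-D3(BJ)/def2-SVP in the gas phase of 6.6 kcal/mol above the minimum at the reactant end of the path, with 2.47 Å for Si8-F5 (bond order 0.06), 1.91 Å for Si8-C3 (0.89), 1.43 Å for C9-F5 (0.81).

Where does the transition state lie? The transition state comes at 51% of the stretch of the path in which the bonds change. The blind forecast that the transition state would be central holds: at the transition state the three forming and breaking bonds stand, on average, at 50% of their change in bond order; under 40% counts as early and over 60% as late, so it is central; the per cent of the stretch measures something else, the place on the way.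

You have located the saddle. How high does it stand? The calculation gives a 29.5 kcal/mol barrier above the minimum at the reactant end of the path, in electronic energy at ωB97M-V/def2-TZVP//B3LYP-D3(BJ)/def2-SVP in the gas phase. Take the path's own energies and you find a 31.3 kcal/mol barrier above the minimum at the reactant end of the path, in electronic energy at B3LYP-D3(BJ)/def2-SVP in the gas phase. The blind forecast of 27.0 kcal/mol for the barrier in electronic energy above the minimum at the reactant end of the path at B3LYP-D3(BJ)/def2-SVP in the gas phase turned out 4.3 kcal/mol too low.

Next, set the bonds against one another. Do they change together or one after the other? Along the path Si8-C3 lags behind C9-F5. As for Si8-F5 and Si8-C3, the blind forecast that Si8-F5 would change before Si8-C3 along the path stays open: the calculation does not settle it. On the shape of the path, the forecast that the path would run in two stages does not hold: the path has a single stage.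

Now look again at Si8-F5, Si8-C3 and C9-F5. The point at 100% of the stretch of the path in which the bonds change has an electronic energy at B3LYP-D3(BJ)/def2-SVP in the gas phase of 2.4 kcal/mol above the minimum at the reactant end of the path, with 1.65 Å for Si8-F5 (bond order 0.67), 2.65 Å for Si8-C3 (0.09), 2.40 Å for C9-F5 (0.02). From the point at 100% of that stretch the energy has 18.0 kcal/mol yet to fall to the minimum at the product end of the path. Overall, the step has a reaction energy of -15.6 kcal/mol between the minima at the two ends of the path, in electronic energy at B3LYP-D3(BJ)/def2-SVP in the gas phase.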